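`C[C:9](C)=[S+:5][O-:1].FC(F)(F)c1ccc([C:2]#[CH:7])cc1>>C[C:9]1(C)[S:5][O:1][C:2](c2ccc(C(F)(F)F)cc2)=[CH:7]1`

`C[C:9](C)=[S+:5][O-:1].Fc1c(F)c(F)c([C:2]#[CH:7])c(F)c1F>>C[C:9]1(C)[S:5][O:1][C:2](c2c(F)c(F)c(F)c(F)c2F)=[CH:7]1`

The two reactions drawn here belong to one class: read from left to right, each is a 1,3-dipolar cycloaddition of a sulfine (a thiocarbonyl oxide) to an alkyne.

Both the 4-(trifluoromethyl)phenyl member and the pentafluorophenyl member start from dimethyl sulfine. Its carbon C9 carries two methyl groups and is double-bonded to S5, and S5 carries O1; the drawing places a positive formal charge on S5 and a negative one on O1. The second partner in each member is a terminal alkyne: C7 carries the terminal hydrogen, C2 carries an aryl ring, and a triple bond joins the two. In both reactions two bonds form: C9-C7 joins the sulfine carbon to the terminal alkyne carbon, and O1-C2 joins the sulfine oxygen to the inner alkyne carbon. C9-S5 drops to a single bond, and C7-C2 drops to a double bond. One group differs between the members: the aryl ring on C2. In the 4-(trifluoromethyl)phenyl member it is a benzene ring with a trifluoromethyl group para to C2 and four ring hydrogens; in the pentafluorophenyl member all five remaining ring positions carry fluorine. This ring sits directly on C2, an atom that gains a bond to O1 in the reaction. Each product is a neutral five-membered ring of C9, S5, O1, C2 and C7, with the two methyl groups on C9, the hydrogen on C7, the aryl ring on C2 and a double bond between C2 and C7.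

Which barrier is the lower is said only for gaps over 1.0 kcal/mol; each structure is the one optimised in the gas phase, with the solvent model added by a single-point calculation; all barriers here are electronic energies from one level, B3LYP-D3(BJ)/def2-SVP; both members' barriers are counted from the separated molecules.

In the gas phase one finds a barrier of 12.8 kcal/mol for the 4-(trifluoromethyl)phenyl member and of 11.1 kcal/mol for the pentafluorophenyl member: the two lie 1.7 kcal/mol apart, and the pentafluorophenyl member has the lower barrier.

In a conductor-like polarizable continuum model of acetonitrile the barrier is 14.6 kcal/mol for the 4-(trifluoromethyl)phenyl member and 13.7 kcal/mol for the pentafluorophenyl member, a gap of 0.9 kcal/mol: too close to call.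

Set against the gas phase, the conductor-like model of acetonitrile moves the 4-(trifluoromethyl)phenyl member's barrier by +1.8 kcal/mol and the pentafluorophenyl member's by +2.6 kcal/mol: the gap (the pentafluorophenyl member's barrier less the 4-(trifluoromethyl)phenyl member's) goes from -1.7 kcal/mol to -0.9 kcal/mol and so moves by 0.8 kcal/mol.

Among 562 counted pairs that 457 reactions of the class form, the median size of a barrier's move is 3.0 kcal/mol, that of a gap's move 0.4 kcal/mol; 1.0 kcal/mol or less is the move of eight gaps in ten; where the gap is called in the gas phase, in 276 pairs, the order holds in the conductor-like model of acetonitrile in 221, turns in 1 and is too close to call in 54; this pair is among those counted.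

With a further pair of the class in view, the gap in the conductor-like model of acetonitrile is usually found within 1.0 kcal/mol of the gap in the gas phase; the barriers themselves move at least twice as far: 3.0 kcal/mol in the median against 0.4 kcal/mol; what is counted is what the change of medium does to a pair's gap, not the error of the continuum model.

This pair's own move of the gap, 0.8 kcal/mol, lies within the 1.0 kcal/mol that covers eight cases of ten; the pentafluorophenyl member has the lower barrier in the gas phase; in the conductor-like model of acetonitrile the two are too close to call.

How often such an estimate holds was counted on some computed cases of the class; for further cases it may hold less often.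

A basis as small as def2-SVP describes oxidised sulfur poorly. On the same geometries the more reliable ωB97M-V/def2-TZVP gives gas-phase barriers of 23.3 kcal/mol for the 4-(trifluoromethyl)phenyl member and 22.1 kcal/mol for the pentafluorophenyl member.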